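Notes to self on this pair, starting from the drawings. The dipole is `c1ccc([N+:1](=[CH2:7])[O-:9])cc1`: N1 carries a phenyl ring, O9 and the methylene end C7. One alkene is `O=C[CH:8]=[CH2:2]`, with a formyl group on C8 and a methylene end C2. The other is `CO[CH:8]=[CH2:2]`, with a methoxy group on C8 and the same methylene end C2. Nothing else differs. Drawn out, the formyl reaction is `c1ccc([N+:1](=[CH2:7])[O-:9])cc1.O=C[CH:8]=[CH2:2]>>O=C[C@H:8]1[CH2:7][N:1](c2ccccc2)[O:9][CH2:2]1` and the methoxy reaction is `c1ccc([N+:1](=[CH2:7])[O-:9])cc1.CO[CH:8]=[CH2:2]>>CO[C@H:8]1[CH2:7][N:1](c2ccccc2)[O:9][CH2:2]1`. Two bonds form, C7-C8 and O9-C2, and a product ring of five atoms closes. C8-C2 drops to a single bond, and C7-N1 drops to a single bond too. The varied group therefore sits directly on an atom that gains a new bond.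

The forecaster reasoned that the formyl group would lower the empty orbital of its alkene and that the filled orbital of the dipole would meet it strongly. The forecaster expected a good match between O9 and a large orbital coefficient at C2. With the methoxy partner, the empty orbital of the dipole should become the main interaction, and a weaker one. The forecaster reasoned that C2 would be electron-rich there and a poorer match for O9. The forecaster concluded that the formyl member would have the lower barrier and guessed how wide the gap would be.

What follows is electronic energy at ωB97M-V/def2-TZVP on geometries from B3LYP-D3(BJ)/def2-SVP in the gas phase, with each barrier counted from the separated molecules, wherever nothing else is named. The blind forecast that the formyl member would have the lower barrier holds: the barrier in electronic energy above the separated molecules at ωB97M-V/def2-TZVP//B3LYP-D3(BJ)/def2-SVP in the gas phase for the formyl member, 4.6 kcal/mol, is lower than that for the methoxy member, 16.1 kcal/mol. On the width of the gap, the blind forecast of 4.0 kcal/mol for the gap by which the formyl member would lie below the other, both barriers taken in electronic energy above the separated molecules at ωB97M-V/def2-TZVP//B3LYP-D3(BJ)/def2-SVP in the gas phase, came out 7.5 kcal/mol too small. Putting the methoxy group in place of the formyl group, the barrier in electronic energy above the separated molecules at ωB97M-V/def2-TZVP//B3LYP-D3(BJ)/def2-SVP in the gas phase of the methoxy member lies 11.5 kcal/mol above that of the formyl member. For comparison, the barrier in electronic energy above the separated molecules at B3LYP-D3(BJ)/def2-SVP in the gas phase for the methoxy member, 9.8 kcal/mol, is higher than that for the formyl member, -0.5 kcal/mol.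

Now the transition states. The calculation has the formyl member's as endo and s-trans, and the methoxy member's as endo. By bond order is meant the Wiberg bond order in the IAO basis, at B3LYP-D3(BJ)/def2-SVP. The group stands on C8. The next bond to ask about is C7-C8, and here the share of its change in bond order that C7-C8 has made at the transition state of the methoxy member, 44%, is larger than that at the transition state of the formyl member, 32%. The other forming bond is O9-C2, and the two members are about the same in the mean share of their change in bond order that the two forming bonds have made, the share of its change in bond order that O9-C2 has made and the synchronicity, all at the transition state. The step ends at the product ring, and the reaction energy in electronic energy between the separate, relaxed molecules of the two sides at ωB97M-V/def2-TZVP//B3LYP-D3(BJ)/def2-SVP in the gas phase for the formyl member, -35.9 kcal/mol, is lower than that for the methoxy member, -34.1 kcal/mol.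

Now, how does the share that C7-C8 has made go with the barrier in this pair?

In this pair the lower barrier in electronic energy above the separated molecules at ωB97M-V/def2-TZVP//B3LYP-D3(BJ)/def2-SVP in the gas phase goes with the smaller share of its change in bond order that C7-C8 has made at the transition state.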